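The nitrile ylide `C[C:1]#[N+:9][CH2-:5]` carries a methyl group on C1 and ends in a methylene carbon, C5; the formal positive charge stands on N9 and the formal negative charge on C5. In `C[C@@H](Br)[CH:4]=[O:3]`, an aldehyde, C4 is double-bonded to O3 and carries one hydrogen, and the carbon next to C4 bears the bromine and a methyl group. The product side is a single molecule with a five-membered ring, `C[C@@H](Br)[C@H:4]1[C:1](C)=[N:9][CH2:5][O:3]1`. The step drawn here, read from left to right, is a 1,3-dipolar cycloaddition of a nitrile ylide to a carbonyl group. Two bonds form: C1-C4 joins the former ylide carbon to the former aldehyde carbon, and C5-O3 joins the methylene end to the oxygen. C4-O3 drops to a single bond. No bond of either molecule is gone outright. The triple bond at C1 in the ylide is a double bond to N9 in the ring, and no formal charge is left on the product side. C4 is a stereocentre in the product, drawn with one defined configuration, right beside the carbon that bears the bromine. Both reaction energies are taken between the separate, relaxed molecules of the two sides, the reactant side's energy being taken off the product side's; everything here is at B3LYP-D3(BJ)/def2-SVP in the gas phase, the geometries and harmonic frequencies too; throughout this class two molecules become one. The electronic reaction energy of this step, -59.2 kcal/mol, becomes -53.4 kcal/mol with zero-point energy: the correction amounts to +5.8 kcal/mol. Zero-point energy is what vibrations hold even at absolute zero; where two molecules join, part of their translation and rotation turns into new vibrations, which add to the product side's zero-point energy. Across all classes, over 22,029 computed steps in which two molecules become one (none larger than 28 non-hydrogen atoms), the middle one of the corrections is +4.5 kcal/mol; four in five stay between +3.4 kcal/mol and +5.6 kcal/mol; for a step whose class is not counted, that gives: electronic reaction energy plus 4.5 kcal/mol, margin 1.1 kcal/mol. That margin comes from the classes counted, most of them cycloadditions, and holds less often outside them. Counting this class alone, 51 steps give a median correction of +6.0 kcal/mol, four in five between +5.6 kcal/mol and +6.6 kcal/mol; this step's own correction lies inside that range. The class's rule gives a further step's reaction energy with zero-point energy as its electronic reaction energy plus 6.0 kcal/mol, give or take 0.6 kcal/mol, that range's farthest reach from its median; neither margin says how accurate a reaction energy is at this level: each measures the spread of the correction. Worked on this step, the rule by the count of molecules gives -54.7 kcal/mol; computed: -53.4 kcal/mol; 1.3 kcal/mol apart, outside the count's margin of 1.1 kcal/mol. The class's rule yields -59.2 kcal/mol plus 6.0 kcal/mol, that is -53.2 kcal/mol, and leaves 0.2 kcal/mol to the computed -53.4 kcal/mol: inside the class's margin of 0.6 kcal/mol; on this step the class's rule is the closer of the two.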